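`CC(C)(C)[N+:5](=[CH2:4])[O-:8].COC(=O)[CH:2]=[CH2:6]`

Read the two partners off the page. In the left-hand molecule N5 carries a tert-butyl group, a double bond to the methylene carbon C4 and a single bond to O8. N5 has the formal positive charge and O8 the formal negative one. In the right-hand molecule the double bond runs between C2 and C6. C2 bears the methyl ester group, joined through its carbonyl carbon, and one hydrogen. C6 is a plain methylene end. The tert-butyl group sits on the nitrogen between C4 and O8, and the ester group sits right on C2, one of the carbons that must take a new bond.

The change as drawn is `CC(C)(C)[N+:5](=[CH2:4])[O-:8].COC(=O)[CH:2]=[CH2:6]>>COC(=O)[C@H:2]1[O:8][N:5](C(C)(C)C)[CH2:4][CH2:6]1`.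

As drawn, from left to right, this step is a 1,3-dipolar cycloaddition of a nitrone to an alkene.

Two bonds form. C4-C6 is a new bond joining the two methylene carbons, and O8-C2 is a new bond joining the oxygen to the carbon that holds the ester group. C4-N5 drops to a single bond, and C6-C2 drops to a single bond. N5-O8 is drawn single on both sides. The product holds a ring of five atoms. In it N5 keeps its tert-butyl group, C2 keeps its ester group, and the formal charges are gone.

Now to the path. In what comes, energies are given in electronic energy at B3LYP-D3(BJ)/def2-SVP in the gas phase and a barrier is counted from the complex of the two partners, unless something else is named. For the bonds, bond orders are Wiberg bond orders in the IAO basis.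

The pairs to watch are C4 with C6 and O8 with C2. The point at 2% of the stretch of the path in which the bonds change has an electronic energy at B3LYP-D3(BJ)/def2-SVP in the gas phase of 3.0 kcal/mol above the complex of the two partners, with 2.70 Å for C4-C6 (bond order 0.07), 2.59 Å for O8-C2 (0.06).

Where does the transition state lie on this stretch? The transition state comes at 45% of the stretch of the path in which the bonds change; judged by how far the bond changes have come, the transition state is early. The climb to it comes out as a barrier of 11.4 kcal/mol in electronic energy above the complex of the two partners at B3LYP-D3(BJ)/def2-SVP in the gas phase. Beside it stands a barrier of 15.0 kcal/mol in electronic energy above the complex of the two partners at ωB97M-V/def2-TZVP//B3LYP-D3(BJ)/def2-SVP in the gas phase.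

Which of the two new bonds has come further there? At the transition state, C4-C6 is further along than O8-C2.

Do C4-C6 and O8-C2 change together or one after the other? Along the path C4-C6 changes before O8-C2. Along the path the bonds change in one stage. In numbers, C4-C6 has made half of its change by 45% of the stretch of the path in which the bonds change, and O8-C2 has made half of its change by 66% of that stretch.

The same two pairs, C4 with C6 and O8 with C2, are the ones to read once more. The point at 96% of the stretch of the path in which the bonds change has an electronic energy at B3LYP-D3(BJ)/def2-SVP in the gas phase of 8.9 kcal/mol below the complex of the two partners, with 1.56 Å for C4-C6 (bond order 0.96), 1.63 Å for O8-C2 (0.82).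

The point at 96% of that stretch is not the path's end: its energy stands 7.2 kcal/mol above the minimum at the product end of the path. The whole step comes out with a reaction energy of -16.1 kcal/mol in electronic energy between the minima at the two ends of the path at B3LYP-D3(BJ)/def2-SVP in the gas phase.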